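Which bonds change in the step `CO[C:4](=O)[C@:6]1(C)[CH:3]=[CH:1][CH:5]=[C:7]1COC(C)=O>>CO[C:4](=O)[C@H:3]1[C:6](C)=[C:7](COC(C)=O)[CH:5]=[CH:1]1`, and what barrier does it have in two kinds of calculation?

The step drawn here, read from left to right, is a [1,5]-sigmatropic shift of an acyl group around a cyclopentadiene ring.

C4-C3 has to be made and C4-C6 has to be broken; these are the two bonds that form or break, and the other four changes are changes of order inside the ring. The reactant is a cyclopentadiene whose five-membered carbon ring runs through C6, C3, C1, C5 and C7. C6 is the one saturated ring carbon and a stereocentre. It carries a methyl group and a methyl ester group, whose carbonyl carbon is C4. C3 and C1 each carry one hydrogen and are joined by a double bond. C5, also with one hydrogen, is joined by a double bond to C7, and C7 carries an acetoxymethyl group. A single bond links C1 to C5 between the two double bonds. C3 is directly bonded to C6 in both structures. The ester group travels whole, with its carbonyl oxygen and methoxy group, from C6 to this neighbour. In the same step C3-C1 drops to a single bond, C5-C7 drops to a single bond, C1-C5 rises to a double bond and C6-C7 rises to a double bond. The product is an isomer and again a cyclopentadiene on the same five ring atoms. Its saturated ring carbon and stereocentre is now C3, which bears the hydrogen and the ester group, while C6 bears the methyl group alone and is now a doubly bonded ring carbon.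

On geometries from B3LYP-D3(BJ)/def2-SVP throughout: electronic energies in the gas phase, with barriers from the reactant at its lowest located minimum. 27.5 kcal/mol at M06-2X/def2-TZVP, 29.1 kcal/mol at ωB97M-V/def2-TZVP: this step's barrier moves by +1.6 kcal/mol between the two. Among the 60 steps of its class computed alike the median move is +1.5 kcal/mol; between +1.1 kcal/mol and +1.9 kcal/mol lie eight of ten: this step lies inside that span. In eight of ten or more of these steps the class's median, added to the barrier at M06-2X/def2-TZVP, gave the barrier at ωB97M-V/def2-TZVP to within 0.4 kcal/mol: on a next step of the class computed alike allow for that much. For this step the sum is 29.0 kcal/mol and the barrier at ωB97M-V/def2-TZVP 29.1 kcal/mol: 0.1 kcal/mol apart, within the allowance.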